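In `[CH2:4]=[C:3](C)[N:7]=[C:2]=O` the alkene carbon C3 carries three things: a methyl group, the terminal methylene C4, and the nitrogen N7 of an isocyanate group. N7 is doubly bonded to C2, and C2 in turn is doubly bonded to an oxygen atom. C4 and C2 are therefore the two ends of a chain of four atoms, C4, C3, N7 and C2. The product `C[C:3]1=[N:7][C:2](=O)[CH2:4]1` joins these ends. C4-C2 forms, C3-C4 drops to a single bond, C3-N7 rises to a double bond, and N7-C2 drops to a single bond. The methyl group stays on C3 and the oxygen stays on C2, where it is now a ring carbonyl. The whole change is written `C[C:3]([N:7]=[C:2]=O)=[CH2:4]>>C[C:3]1=[N:7][C:2](=O)[CH2:4]1`. At the saddle point the reacting atoms form a ring of four atoms.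

The saddle point and the minima on both sides were optimised at B3LYP-D3(BJ)/def2-SVP; every other level treated here is a single point on those geometries. Two questions are open. How high is the barrier at the level of the geometries? By how much does the number differ at the other levels?

On conventions, energies are given in electronic energy at B3LYP-D3(BJ)/def2-SVP in the gas phase, unless something else is named, and a barrier is counted from the minimum at the reactant end of the path. For the ring closure the optimised structures yield a barrier in electronic energy above the minimum at the reactant end of the path at B3LYP-D3(BJ)/def2-SVP in the gas phase that comes to 43.5 kcal/mol. The accompanying quantity is a reaction energy in electronic energy between the minima at the two ends of the path at B3LYP-D3(BJ)/def2-SVP in the gas phase that comes to 20.2 kcal/mol.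

The next level keeps the basis set. Here the single points give a barrier in electronic energy above the minimum at the reactant end of the path at B3LYP/def2-SVP//B3LYP-D3(BJ)/def2-SVP in the gas phase that comes to 43.5 kcal/mol, and going from B3LYP-D3(BJ)/def2-SVP to B3LYP/def2-SVP//B3LYP-D3(BJ)/def2-SVP, in electronic energy in the gas phase, moves the barrier, counted from the minimum at the reactant end of the path, by 0.1 kcal/mol, which counts as about the same. Between the two minima this level has a reaction energy in electronic energy between the minima at the two ends of the path at B3LYP/def2-SVP//B3LYP-D3(BJ)/def2-SVP in the gas phase that comes to 19.8 kcal/mol.

The remaining level has a name that differs in both of its parts. Its single points lead to a barrier in electronic energy above the minimum at the reactant end of the path at ωB97M-V/def2-TZVP//B3LYP-D3(BJ)/def2-SVP in the gas phase that comes to 38.9 kcal/mol, beside a reaction energy in electronic energy between the minima at the two ends of the path at ωB97M-V/def2-TZVP//B3LYP-D3(BJ)/def2-SVP in the gas phase that comes to 13.1 kcal/mol. Set against the level of the geometries, going from B3LYP-D3(BJ)/def2-SVP to ωB97M-V/def2-TZVP//B3LYP-D3(BJ)/def2-SVP, in electronic energy in the gas phase, lowers the barrier, counted from the minimum at the reactant end of the path, by 4.5 kcal/mol.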